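`F[Si:2](F)(F)[CH2:4]/[CH:7]=[CH:3]/c1cccnc1>>F[Si:2](F)(F)[C@@H:3](c1cccnc1)[CH:7]=[CH2:4]`

`F[Si:2](F)(F)[CH2:4]/[CH:7]=[CH:3]/c1ccco1>>F[Si:2](F)(F)[C@@H:3](c1ccco1)[CH:7]=[CH2:4]`

Taken from left to right as drawn, the one reaction is a 1,3-silyl shift of an allylsilane and so is the other.

The single change between the two reactants is the group on C3: the 3-pyridyl member has a six-membered ring with one nitrogen atom, and one ring carbon lies between that nitrogen and the ring carbon bonded to C3; the 2-furyl member has a five-membered ring whose oxygen atom is directly bonded to the ring carbon bonded to C3. The left-hand side of each reaction is an allylsilane: Si2, with its three fluorine atoms, stands on the methylene carbon C4, C4 is bonded to C7, and a double bond joins C7 to C3. The right-hand side is an isomer with C4 as a terminal methylene end and C3 as a stereocentre. In both reactions the Si2-C3 bond is new on the right-hand side and the Si2-C4 bond is gone; C4-C7 rises to a double bond, and C7-C3 drops to a single bond. The ring stands on C3 on each side, directly on an atom of the new Si2-C3 bond. On both sides C3 and C7 lie between the ring and C4, the carbon atom of the lost bond.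

Either member's reaction energy is a difference between the reactant and the product, each at its lowest located minimum: right-hand side less left-hand side; two reaction energies within 1.0 kcal/mol of each other are too close to call; otherwise the more negative one is named as the lower; the four reaction energies are electronic energies, computed at B3LYP-D3(BJ)/def2-SVP; the four numbers rest on the structures optimised in the gas phase.

In the gas phase, 6.0 kcal/mol is computed as the reaction energy of the 3-pyridyl member, 8.6 kcal/mol as that of the 2-furyl member: a difference of 2.6 kcal/mol, and the 3-pyridyl member lies lower.

The 3-pyridyl member has a reaction energy of 6.9 kcal/mol in a conductor-like polarizable continuum model of acetonitrile, the 2-furyl member one of 9.1 kcal/mol; the 3-pyridyl member's reaction energy is the lower of the two, by 2.2 kcal/mol.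

The 2-furyl member's reaction energy less the 3-pyridyl member's equals the energy of an exchange on paper, in which the 2-furyl member's reaction runs forwards and the 3-pyridyl member's backwards.

The 3-pyridyl member's reaction energy shifts by +0.9 kcal/mol between the gas phase and the conductor-like model of acetonitrile; the 2-furyl member's shifts by +0.5 kcal/mol; that takes the difference from +2.6 kcal/mol to +2.2 kcal/mol: a change of 0.4 kcal/mol.

The count for this class covers 241 pairs built from 183 reactions: a reaction energy shifts by 0.1 kcal/mol in the median, a difference by 0.2 kcal/mol (sizes only); eight in ten differences change by 0.5 kcal/mol at most; of 133 pairs with a lower member in the gas phase, that member is still the lower in the conductor-like model of acetonitrile in 122, the other one in none, and the call is too close in 11; that count includes this pair.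

For one more pair from the class, estimate the difference in the conductor-like model of acetonitrile by the one in the gas phase; eight times out of ten the two lie within 0.5 kcal/mol; the lower member stays the lower in 122 of 133 pairs that can be ranked; single reaction energies are shifted no more than differences in this class: 0.1 kcal/mol against 0.2 kcal/mol in the median; agreement between the two settings is counted; the accuracy of the continuum model is a separate matter.

Carried over unchanged, this pair's difference would be off by 0.4 kcal/mol, within the 0.5 kcal/mol allowed; the 3-pyridyl member stays the lower member, in the gas phase and in the conductor-like model of acetonitrile.

How often such an estimate holds was counted on some computed cases of the class; for further cases it may hold less often.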